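Reading the drawing of `COC(=O)[C@@H]1C[C@H:7]2[N:6]=[N:9][C@:2]1(C)[N:4]=[N:5]2` first: C2 carries a methyl group and stands next to the ring carbon that bears the ester group, while C7 carries a hydrogen and stands next to a methylene group. Two nitrogen-nitrogen double bonds bridge these two carbons, N4-N5 on one side and N6-N9 on the other. The step throws out a nitrogen molecule. C2-N4 breaks and N5-C7 breaks, and the N4-N5 unit leaves as `N#N`. C2-N9 rises to a double bond, C7-N6 rises to a double bond, and N6-N9 drops to a single bond. What stays behind is the six-membered ring of `COC(=O)[C@@H]1CC=NN=C1C`.

How high is the saddle point on that road? And when a chemist asks for "the barrier", which number is meant, given that one saddle point can be quoted in several ways?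

To fix the terms, barriers are counted from the reactant at its lowest located minimum; unless something else is named they are given in electronic energy, in the gas phase, at ωB97M-V/def2-TZVP//B3LYP-D3(BJ)/def2-SVP. On that footing the step carries a 12.5 kcal/mol barrier in electronic energy above the reactant at its lowest located minimum at ωB97M-V/def2-TZVP//B3LYP-D3(BJ)/def2-SVP in the gas phase.

Now the corrections, one kind of energy at a time, starting with the vibrations at their zero point. Going from electronic energy to electronic energy with zero-point energy at B3LYP-D3(BJ)/def2-SVP in the gas phase lowers the barrier, counted from the reactant at its lowest located minimum, by 1.8 kcal/mol. The step then has a 10.7 kcal/mol barrier in electronic energy with zero-point energy above the reactant at its lowest located minimum at ωB97M-V/def2-TZVP//B3LYP-D3(BJ)/def2-SVP in the gas phase. Next in line, the calculation reports a 10.9 kcal/mol barrier in enthalpy above the reactant at its lowest located minimum at ωB97M-V/def2-TZVP//B3LYP-D3(BJ)/def2-SVP in the gas phase. One step on, the saddle point stands at a 10.5 kcal/mol barrier in free energy (harmonic, 1 atm) above the reactant at its lowest located minimum at ωB97M-V/def2-TZVP//B3LYP-D3(BJ)/def2-SVP in the gas phase. Changing how the soft vibrations are treated gives a 10.4 kcal/mol barrier in free energy (low modes after Grimme, 1 atm) above the reactant at its lowest located minimum at ωB97M-V/def2-TZVP//B3LYP-D3(BJ)/def2-SVP in the gas phase.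

The standard state is the fixed concentration of every dissolved species to which a free energy is referred. On that reference, the step has a 10.5 kcal/mol barrier in free energy (harmonic, 1 M) above the reactant at its lowest located minimum at ωB97M-V/def2-TZVP//B3LYP-D3(BJ)/def2-SVP in the gas phase. The remaining variant carries a 10.4 kcal/mol barrier in free energy (low modes after Grimme, 1 M) above the reactant at its lowest located minimum at ωB97M-V/def2-TZVP//B3LYP-D3(BJ)/def2-SVP in the gas phase.

One question is left: where does the count begin? The reactant here is a single molecule, and the zero used so far is that molecule at its lowest located minimum. The minimum at the reactant end of the path is a starting point of its own. Counted from there, the step has a 12.5 kcal/mol barrier in electronic energy above the minimum at the reactant end of the path at ωB97M-V/def2-TZVP//B3LYP-D3(BJ)/def2-SVP in the gas phase.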